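`FC(F)(F)[C:5]#[CH:8].C[S:2][OH:6]`

I start with what is drawn. C5 carries the trifluoromethyl group and is joined by a triple bond to C8. C8 carries one hydrogen of its own. On the other molecule, S2 carries a methyl group and is bonded to O6. O6 carries H6. I write the step out: `FC(F)(F)[C:5]#[CH:8].C[S:2][OH:6]>>C[S@@:2]([C:5](C(F)(F)F)=[CH2:8])=[O:6]`. The step drawn here, read from left to right, is a syn addition of a sulfenic acid to an alkyne over five centres, giving the vinyl sulfoxide.

In the drawn product, S2 carries the methyl group, C5 and O6, and C8 bears the former H6. So C5-S2 forms, C8-H6 forms and O6-H6 breaks. That makes two bonds that form and one that breaks. I commit to that list.

Now the forecast made from the structures alone. The forecaster reasoned that the trifluoromethyl group would make C5 the natural site for sulfur, which is probably mistaken, since that group usually directs a nucleophile to the far carbon, C8. It thought that sulfur would be a good, soft nucleophile. The forecaster expected C5-S2 to change before C8-H6. It reasoned that negative character would build on C8 and then pull H6 off O6. The forecaster judged that everything would pass through a single saddle in one stage. The forecaster thought that breaking O6-H6 and bending the alkyne would cost energy. It pictured sulfur partly bonded at the saddle and H6 still nearer O6 than C8. It concluded that the transition state would be central.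

I go along the path now, from the reactant end. Two points will do. Unless something else is named, an energy here is an electronic energy at B3LYP-D3(BJ)/def2-SVP in the gas phase, and a barrier is counted from the complex of the two partners. Bond orders are Wiberg bond orders in the IAO basis.

I watch C8-H6, C5-S2 and O6-H6 near the start of the stretch. The calculation has it that at 1% of the stretch of the path in which the bonds change the electronic energy at B3LYP-D3(BJ)/def2-SVP in the gas phase is 2.1 kcal/mol above the complex of the two partners, with C8-H6 at 2.00 Å (bond order 0.05), C5-S2 at 2.85 Å (0.08), O6-H6 at 0.98 Å (0.81).

I check C8-H6, C5-S2 and O6-H6 once more. On the computed path, at 50% of that stretch the energy is 7.9 kcal/mol, with C8-H6 at 1.66 Å (bond order 0.20), C5-S2 at 2.37 Å (0.33), O6-H6 at 1.05 Å (0.67).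

The point at 50% of that stretch is not the path's end: its energy stands 33.5 kcal/mol above the minimum at the product end of the path. The calculation gives a reaction energy in electronic energy between the minima at the two ends of the path at B3LYP-D3(BJ)/def2-SVP in the gas phase that comes to -25.6 kcal/mol.

Where does the transition state lie? The transition state lies at 56% of the stretch of the path in which the bonds change. On its position, the blind forecast that the transition state would be central does not hold: judged by how far the bond changes have come at the transition state, 34% on average (under 40% early, over 60% late), the transition state is early; the per cent of the stretch says where it lies on the way, which is another measure.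

How high is the climb? It comes out as an 11.1 kcal/mol barrier in electronic energy above the complex of the two partners at ωB97M-V/def2-TZVP//B3LYP-D3(BJ)/def2-SVP in the gas phase. The path itself has an 8.1 kcal/mol barrier in electronic energy above the complex of the two partners at B3LYP-D3(BJ)/def2-SVP in the gas phase. The blind forecast of 23.0 kcal/mol for the barrier in electronic energy above the complex of the two partners at B3LYP-D3(BJ)/def2-SVP in the gas phase was 14.9 kcal/mol too high.

Do the bonds change together or one after the other? Along the path O6-H6 and C8-H6 change together. As for C5-S2 against C8-H6, the blind forecast that C5-S2 would change before C8-H6 along the path has the numbers leaning in its favour: they put C5-S2 ahead, though not by enough on every measure for a firm call.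

How many stages does the path have? The forecast that the path would run in one stage holds: the path has a single stage. A basis as small as def2-SVP describes oxidised sulfur poorly. B3LYP-D3(BJ)/def2-SVP puts this step's reaction energy too high: on the same geometries ωB97M-V/def2-TZVP gives -32.7 kcal/mol.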